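The reaction `COC(=O)[C:3]#[N+:9][N-:6]C.N#C[C:8](C#N)=[CH2:5]>>COC(=O)[C:3]1=[N:9][N:6](C)[C:8](C#N)(C#N)[CH2:5]1` has to make two bonds, C3-C5 and N6-C8. No bond of either partner breaks outright. Instead, C3-N9 drops from a triple to a double bond, and C5-C8 drops to a single bond. The partner `C[N-:6][N+:9]#[C:3]C(=O)OC` is a chain of three reacting atoms, C3, N9 and N6, with the methyl ester group on C3 and a methyl group on N6. As drawn, N9 bears a formal positive charge and N6 a formal negative one, while C3 has two neighbours, N9 and the ester carbon. The other partner, `[CH2:5]=[C:8](C#N)C#N`, offers the double bond C5-C8, which joins a methylene end, C5, to C8, the carbon with the two cyano groups. The labels fix how the two partners meet: C3 is joined to the methylene carbon C5, and N6 is joined to C8. Each end of the chain takes one end of the double bond, so a ring closes. The product `COC(=O)[C:3]1=[N:9][N:6](C)[C:8](C#N)(C#N)[CH2:5]1` is a ring of five atoms as drawn, with C3, N9, N6, C8 and C5 in that order around it. In this ring, C3 keeps the ester group and is doubly bonded to N9. N9 is singly bonded to N6, which keeps its methyl group. N6 is joined to C8, which keeps both cyano groups, and C8 is joined to C5, which closes the ring at C3. The formal charges on N9 and N6 are absent from the product. Counting neighbours, C3 goes from two to three and C8 from three to four. At the saddle point of this step, the reacting atoms form a ring of five atoms. How high is the barrier to reach it?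

Energies are electronic, at B3LYP-D3(BJ)/def2-SVP; the barrier is counted from the complex of the two partners; each number in a solvent rests on single points at the gas-phase geometries and is set against the gas phase; 0.5 kcal/mol or less counts as about the same. The calculation finds a barrier of 1.3 kcal/mol in the gas phase. For acetonitrile, the conductor-like model lowers the barrier by 0.9 kcal/mol; SMD lowers it by 0.9 kcal/mol. For toluene, the conductor-like model lowers the barrier by 0.5 kcal/mol; SMD lowers it by 0.3 kcal/mol: both count as about the same as in the gas phase. Acetonitrile and toluene leave the barrier about where the other does, 0.4 kcal/mol apart, both in the conductor-like model. Charges are IAO charges. The labelled atoms are C3, N9 and N6 of the chain, with the ester group on C3 and the methyl group on N6, and C5 and C8 of the double bond; at these atoms C3-C5 and N6-C8 form, C3-N9 drops to a double bond and C5-C8 drops to a single bond. Signs aside, the labelled atoms bear about as much charge at the transition state as at the reactant end of the path. Of every 100 steps computed alike whose labelled atoms bear about as much charge, signs aside, at the transition state, acetonitrile in the conductor-like model lowers the barrier in 51, leaves it about the same in 33 and raises it in 16: this step is one of the 51 with the lower barrier; in SMD acetonitrile lowers this step's barrier.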